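What the forecaster could see: the two structures, the bonds that change, the level and the medium. What it could not see: any number from the calculation. So start where it started, with the drawing.

The step as drawn: `C1COC([CH2:2]/[CH:4]=[CH:3]\[CH:1]=[CH:5]/[CH:7]=[CH2:11])O1>>C1COC(/[CH:2]=[CH:4]/[CH:3]=[CH:1]\[CH:5]=[CH:7]/[CH3:11])O1`

The step drawn here, read from left to right, is a [1,7]-sigmatropic hydrogen shift.

Reading the chain from the ring outward gives C2, C4, C3, C1, C5, C7, C11. C2 carries H2 and is joined to the ring carbon between the two oxygens of a five-membered dioxolane. C11 is a terminal methylene on the reactant side and a methyl group on the product side. Both internal double bonds of the reactant are drawn cis. H2-C2 breaks and H2-C11 forms. C2-C4, C3-C1 and C5-C7 rise to double bonds, and C4-C3, C1-C5 and C7-C11 drop to single bonds, in the same step.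

Three things to keep track of: the barrier, the two bonds to H2, and the look of the transition state.

The forecaster reasoned that the cis double bonds would let the chain coil into a helical loop. It pictured C2 brought over C11 so that H2 could pass across the pi system. The forecaster judged the ring at C2 a spectator. It reasoned that C11 should be the easiest position for a hydrogen to arrive at. The forecaster argued that the lowest minimum should be extended, and that the loop should have to pay for its helical shape. That cost was expected to go into the barrier. The forecaster reasoned that swapping a terminal vinyl group for a methyl-capped internal double bond should make the step exothermic, and that this should keep the transition state roughly symmetric. It expected H2 to sit close to midway between C2 and C11, with the breaking bond marginally shorter than the forming one. The forecaster concluded that the transition state should be central.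

Now to the calculation. Barriers are counted from the reactant at its lowest located minimum; unless something else is named they are given in free energy (harmonic, 1 atm), in the gas phase, at M06-2X/def2-TZVP//B3LYP-D3(BJ)/def2-SVP.

For the step overall it gives a -1.3 kcal/mol reaction energy in free energy (harmonic, 1 atm) between the separate, relaxed molecules of the two sides at M06-2X/def2-TZVP//B3LYP-D3(BJ)/def2-SVP in the gas phase.

The climb comes out as a 25.8 kcal/mol barrier in free energy (harmonic, 1 atm) above the reactant at its lowest located minimum at M06-2X/def2-TZVP//B3LYP-D3(BJ)/def2-SVP in the gas phase. The blind forecast of 24.0 kcal/mol for the barrier in free energy (harmonic, 1 atm) above the reactant at its lowest located minimum at M06-2X/def2-TZVP//B3LYP-D3(BJ)/def2-SVP in the gas phase came out 1.8 kcal/mol too low, which counts as a hit.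

Next, the hydrogen's two bonds. The breaking bond starts from H2-C2 at 1.11 Å at the reactant end of the path. The same bond then comes to H2-C2 at 1.36 Å at the transition state. The forecast of 1.39 Å for H2-C2 came out 0.03 Å too long, which counts as a hit.

The forming bond ends with H2-C11 at 1.11 Å at the product end of the path. The optimised saddle structure has H2-C11 at 1.38 Å at the transition state. The forecast of 1.42 Å for H2-C11 came out 0.04 Å too long, which counts as a hit. H2-C11 at the transition state, 1.38 Å, and H2-C2, 1.36 Å, are about the same.

Then the look of the transition state, starting with definitions. By bond order is meant the Wiberg bond order in the IAO basis, by charge the IAO charge, at B3LYP-D3(BJ)/def2-SVP.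

The bonds to H2 show an H2-C2 bond order of 0.45 at the transition state and an H2-C11 bond order of 0.44. Along the chain come a C2-C4 bond order of 1.33, a C3-C1 bond order of 1.41 and a C5-C7 bond order of 1.44. Then come a C4-C3 bond order of 1.46, a C1-C5 bond order of 1.43 and a C7-C11 bond order of 1.38.

For the charges on the reacting atoms, H2 carries 0.15 e on H2 at the reactant end of the path and 0.16 e on H2 at the transition state. C2 carries -0.25 e on C2 at the reactant end of the path and -0.20 e on C2 at the transition state. C11 carries -0.28 e on C11 at the reactant end of the path and -0.33 e on C11 at the transition state.

How far have the two bonds to H2 come? H2-C2 has made 50% of its change in bond order, and H2-C11 has made 47% of its change in bond order. The two forming and breaking bonds have made 49% of their change in bond order on average. H2-C2 and H2-C11 are about equally far along at the transition state. The calculation adds a synchronicity of 0.97 at the transition state. The path runs in one stage. The blind forecast that the transition state would be central holds: the saddle point is central.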